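`C[C@@:3]1(C(F)(F)F)[CH2:7][C:5](=O)[O:2]1`

A methyl group and a trifluoromethyl group sit on C3, one of the reacting atoms, and a carbonyl oxygen sits on C5, another of them, in the reaction as drawn: `C[C@@:3]1(C(F)(F)F)[CH2:7][C:5](=O)[O:2]1>>C[C:3](C(F)(F)F)=[O:2].O=[C:5]=[CH2:7]`. The step drawn here, read from left to right, is a [2+2] cycloreversion of a beta-lactone to a ketene and a carbonyl compound.

What does the ring of the reactant consist of? The drawn molecule has a ring of four atoms. Going around it, O2 is joined to C3, C3 to C7, C7 to C5, and C5 back to O2. O2 is the ring oxygen of the lactone, and it carries nothing beyond its two ring bonds.

What else does each ring carbon carry? C3 bears the methyl and trifluoromethyl groups and has no hydrogen. With O2 and C7 as its other two neighbours, it has four different substituents and is a stereocentre as drawn. C7 is a methylene carbon with two hydrogens. C5 carries the carbonyl oxygen, which has no label and is doubly bonded to C5 on both sides of the reaction.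

Which bonds of the ring are cut? Two bonds break: C7-C3 and O2-C5. These two bonds share no atom, and each ring atom is therefore left with one of its two ring neighbours. The ring opens into two separate molecules.

What is new in those two molecules? C3-O2 rises to a double bond, and C3 is now the carbonyl carbon of a ketone bearing the methyl and trifluoromethyl groups. C7-C5 rises to a double bond, and C5 now bears double bonds to both C7 and its oxygen.

Counted from the reactant at its lowest located minimum; in this class one molecule passes through the saddle point; all at B3LYP-D3(BJ)/def2-SVP in the gas phase, the geometries and harmonic frequencies too. Zero-point energy is what a molecule's vibrations keep at absolute zero; a barrier takes in its change from starting point to saddle point. 55.9 kcal/mol in electronic energy, 52.9 kcal/mol with zero-point energy: a correction of -3.0 kcal/mol. Four in five of 166 counted reactions of the class show a correction from -3.5 kcal/mol to -2.6 kcal/mol, median -3.0 kcal/mol. Among these reactions a correction of -3.0 kcal/mol brought the electronic barrier to the one with zero-point energy, within a margin of 0.5 kcal/mol, in at least four cases in five. Here: 55.9 kcal/mol less 3.0 kcal/mol leaves 52.9 kcal/mol, against 52.9 kcal/mol computed: 0.0 kcal/mol apart, inside the margin.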